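`C[C-:7]=[N+:2]=[C:4]=C(O)C=O`

Three atoms carry all the change in this step: C7, N2 and C4 form a ring of three atoms at the saddle point. The starting structure `C[C-:7]=[N+:2]=[C:4]=C(O)C=O` is an open chain. C7 bears a methyl group and a formal negative charge, N2 beside it bears a formal positive charge, and C4 on the far side of N2 is doubly bonded onward to the carbon that holds the hydroxyl and the aldehyde group. In the product `C[C:7]1=[N:2][C:4]/1=C(/O)C=O` the bond C4-C7 forms, and a three-membered ring stands where the chain was. The drawing also shows that C4-N2 drops to a single bond.

What has to be known before any height is quoted? A barrier is always a number at some level. The convention reads as follows: what follows is electronic energy at B3LYP-D3(BJ)/def2-SVP in the gas phase wherever nothing else is named, with each barrier counted from the minimum at the reactant end of the path. The saddle point and the minima on both sides of it were optimised at B3LYP-D3(BJ)/def2-SVP, and each of the other levels is a single point on those structures.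

How high is the climb at the geometry's own level? The closure of the ring costs a 41.9 kcal/mol barrier in electronic energy above the minimum at the reactant end of the path at B3LYP-D3(BJ)/def2-SVP in the gas phase.

What does the number become once the dispersion term is left out of the name and the basis set is kept? On the same structures the answer is a 43.3 kcal/mol barrier in electronic energy above the minimum at the reactant end of the path at B3LYP/def2-SVP//B3LYP-D3(BJ)/def2-SVP in the gas phase.

What do the two levels with the other basis set give? One of them returns a 34.2 kcal/mol barrier in electronic energy above the minimum at the reactant end of the path at M06-2X/def2-TZVP//B3LYP-D3(BJ)/def2-SVP in the gas phase. The remaining one yields a 31.8 kcal/mol barrier in electronic energy above the minimum at the reactant end of the path at ωB97M-V/def2-TZVP//B3LYP-D3(BJ)/def2-SVP in the gas phase.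

Where does the path end, and does that number move with the level as well? At the geometry's own level the ring closure has a -12.4 kcal/mol reaction energy in electronic energy between the minima at the two ends of the path at B3LYP-D3(BJ)/def2-SVP in the gas phase. The next level in the same order has a -11.8 kcal/mol reaction energy in electronic energy between the minima at the two ends of the path at B3LYP/def2-SVP//B3LYP-D3(BJ)/def2-SVP in the gas phase. Then comes a -20.2 kcal/mol reaction energy in electronic energy between the minima at the two ends of the path at M06-2X/def2-TZVP//B3LYP-D3(BJ)/def2-SVP in the gas phase. Closing the row is a -21.2 kcal/mol reaction energy in electronic energy between the minima at the two ends of the path at ωB97M-V/def2-TZVP//B3LYP-D3(BJ)/def2-SVP in the gas phase.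

A sceptic reading one barrier in a paper still has to ask how many kilocalories hang on the choice of level for this one saddle point. Taking the levels in the order used above, set against B3LYP-D3(BJ)/def2-SVP, B3LYP/def2-SVP//B3LYP-D3(BJ)/def2-SVP raises the barrier, counted from the minimum at the reactant end of the path, by 1.4 kcal/mol, both in electronic energy in the gas phase. Next, set against B3LYP-D3(BJ)/def2-SVP, M06-2X/def2-TZVP//B3LYP-D3(BJ)/def2-SVP lowers the barrier, counted from the minimum at the reactant end of the path, by 7.8 kcal/mol, both in electronic energy in the gas phase. Finally, set against B3LYP-D3(BJ)/def2-SVP, ωB97M-V/def2-TZVP//B3LYP-D3(BJ)/def2-SVP lowers the barrier, counted from the minimum at the reactant end of the path, by 10.1 kcal/mol, both in electronic energy in the gas phase.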